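Note to self, for rereading later. Start at the reactant end of the path, with every bond still as drawn: `CO[C:1]1=[CH:5][C@@H:9]2[C:11](=O)[O:8][C@H:10]1[C:4](SC)=[C:6]2C>>CO[c:1]1[cH:5][cH:9][c:6](C)[c:4](SC)[cH:10]1.O=[C:11]=[O:8]`. The reactant `CO[C:1]1=[CH:5][C@@H:9]2[C:11](=O)[O:8][C@H:10]1[C:4](SC)=[C:6]2C` is bicyclic, and its two bridgeheads are C9 and C10, each carrying one hydrogen. Three bridges of two atoms each run between them. One is C5 and C1, joined by a double bond, with the methoxy group on C1. Another is C6 and C4, also joined by a double bond, with the methyl group on C6 and the methylthio group on C4. The third is C11 and O8: C11 is bonded to C9, O8 is bonded to C10, and C11 also carries a carbonyl oxygen. Any two of the bridges make a six-membered ring. The step drawn here, read from left to right, is a retro-Diels-Alder loss of carbon dioxide from the bicyclic adduct of a 2-pyrone and an alkyne.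

Reading both sides of the arrow, two bonds break: C9-C11 and C10-O8. C11 goes off with O8 and the carbonyl oxygen as `O=[C:11]=[O:8]`, and O8-C11 rises to a double bond in the same step. The other six ring atoms, C1, C5, C9, C6, C4 and C10, stay joined and make up the benzene ring of `CO[c:1]1[cH:5][cH:9][c:6](C)[c:4](SC)[cH:10]1`, which keeps its three groups on C1, C6 and C4. C9-C5, C9-C6, C1-C10 and C10-C4 are drawn as single bonds in the reactant and are ring bonds of that benzene ring in the product.

For what comes next, bond orders are Wiberg bond orders in the IAO basis. Also, energies are given in electronic energy at B3LYP-D3(BJ)/def2-SVP in the gas phase, unless something else is named, and a barrier is counted from the minimum at the reactant end of the path.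

The two bonds to watch are C9-C11 and C10-O8, one at each bridgehead. Check them on the path: 24% into the stretch of the path in which the bonds change, the electronic energy at B3LYP-D3(BJ)/def2-SVP in the gas phase stands at 15.3 kcal/mol above the minimum at the reactant end of the path; C9-C11 is 1.64 Å long (bond order 0.79), C10-O8 is 1.84 Å long (0.61).

Where does the transition state lie? The transition state lies at 37% of the stretch of the path in which the bonds change. Judged by how far the bond changes have come, the transition state is early.

How high is that saddle point? The climb comes out as a barrier of 17.5 kcal/mol in electronic energy above the minimum at the reactant end of the path at B3LYP-D3(BJ)/def2-SVP in the gas phase. Beside it stands a barrier of 22.4 kcal/mol in electronic energy above the minimum at the reactant end of the path at ωB97M-V/def2-TZVP//B3LYP-D3(BJ)/def2-SVP in the gas phase.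

Do C9-C11 and C10-O8 break together or one after the other? Along the path C10-O8 changes before C9-C11. Per bond, C10-O8 is half changed at 35% of the stretch of the path in which the bonds change, and C9-C11 is half changed at 53% of that stretch. The path runs in one stage.

Next, look at C9-C11 and C10-O8 once more: 77% into the stretch of the path in which the bonds change, the electronic energy at B3LYP-D3(BJ)/def2-SVP in the gas phase stands at 4.4 kcal/mol below the minimum at the reactant end of the path; C9-C11 is 2.14 Å long (bond order 0.20), C10-O8 is 2.27 Å long (0.06).

The point at 77% of that stretch is not the path's end: its energy stands 45.6 kcal/mol above the minimum at the product end of the path. Over the whole step, the calculation gives a -50.0 kcal/mol reaction energy in electronic energy between the minima at the two ends of the path at B3LYP-D3(BJ)/def2-SVP in the gas phase.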